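`CO[CH:7]=[CH2:2].O=[N+]([O-])c1cccc([C:4](=[O:3])[O:10][OH:1])c1>>CO[C@@H:7]1[CH2:2][O:1]1.O=[N+]([O-])c1cccc([C:4]([OH:3])=[O:10])c1`

`C[CH:7]=[CH2:2].O=[N+]([O-])c1cccc([C:4](=[O:3])[O:10][OH:1])c1>>C[C@H:7]1[CH2:2][O:1]1.O=[N+]([O-])c1cccc([C:4]([OH:3])=[O:10])c1`

The two reactions shown share their class: either one, taken from left to right as drawn, is an epoxidation of an alkene by a peracid (the Prilezhaev reaction).

What stays the same in both reactions is the peracid on the left-hand side: an aromatic ring bearing a nitro group and, meta to it, a peroxy acid group in which C4 carries O3 as carbonyl oxygen and is bonded to O10, with O10 bonded to O1 and O1 to H1. Beside the peracid, the left-hand side of the methoxy member and of the methyl member holds an alkene, with C2 as its methylene end and C7 as its other carbon. The right-hand side of each holds an epoxide, a three-membered ring of C2, C7 and O1, and the carboxylic acid that remains of the peracid. The right-hand side has three bonds that the left-hand side lacks: C2-O1 and C7-O1, which close the ring, and H1-O3. Two bonds are gone: O1-H1 and O1-O10. In addition, C2-C7 drops to a single bond, O10-C4 rises to a double bond, and C4-O3 drops to a single bond. The one group that is changed sits on C7: a methoxy group, bonded through its oxygen, in the methoxy member, and a methyl group in the methyl member. On the left-hand side it stands directly on this alkene carbon, an atom whose bonds change, and next to C2. On the right-hand side it stands on the same atom, now a ring carbon, with C7 between the group and both C2 and O1.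

Lower means further towards the negative; at 1.0 kcal/mol or less apart, two reaction energies are too close to call; right-hand side less left-hand side, taken between the separate, relaxed molecules of the two sides: that is either member's reaction energy; the four numbers rest on the structures optimised in the gas phase; what is compared throughout is the electronic reaction energy at B3LYP-D3(BJ)/def2-SVP.

Taken in the gas phase, the reaction energy is -48.6 kcal/mol in the methoxy member's case and -49.8 kcal/mol in the methyl member's; the difference comes to 1.2 kcal/mol, and the lower value belongs to the methyl member.

The methoxy member's reaction energy in a conductor-like polarizable continuum model of acetonitrile amounts to -51.2 kcal/mol, the methyl member's to -52.7 kcal/mol; the difference comes to 1.5 kcal/mol, and the lower value belongs to the methyl member.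

The difference, the methyl member's reaction energy less the methoxy member's, is itself a reaction energy: that of a formal exchange, the methyl member's reaction run forwards and the methoxy member's run backwards.

The step from the gas phase to the conductor-like model of acetonitrile changes the reaction energy of the methoxy member by -2.6 kcal/mol and that of the methyl member by -2.9 kcal/mol; the difference between the two changes by 0.3 kcal/mol, from -1.2 kcal/mol to -1.5 kcal/mol.

For 570 pairs from 412 reactions of the class, the median sizes are 2.7 kcal/mol for the shift of a reaction energy and 0.3 kcal/mol for the change of a difference; in eight pairs out of ten the change stays at 0.8 kcal/mol or less; a lower member is named in the gas phase in 314 pairs; in the conductor-like model of acetonitrile that member stays lower in 288, gives way in none, and the call is too close in 26; that count includes this pair.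

In the case of one more pair from this class, take the difference in the conductor-like model of acetonitrile to be its value in the gas phase: within 0.8 kcal/mol of that value eight times out of ten; the ranking is kept in 288 of 314 ranked pairs; for a single reaction energy the median shift is 2.7 kcal/mol, two times the difference's 0.3 kcal/mol or more; the accuracy of the continuum model is not what these counts test.

This pair: a change of 0.3 kcal/mol in the difference, within the 0.8 kcal/mol that covers eight pairs in ten; the ranking is the same both times: the methyl member lies lower in the gas phase and in the conductor-like model of acetonitrile.

How often such an estimate holds was counted on some computed cases of the class; for further cases it may hold less often.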